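Only the drawing is certain at the start, and the drawing is `FC(F)C[C:8](CC(F)F)=[O+:9][O-:4].[NH3:7]>>FC(F)C[C:8](CC(F)F)([O:9][OH:4])[NH2:7]`. C8 bears two identical chains, each a methylene group capped by a difluoromethyl end, and it is double-bonded to O9. O9 carries the formal plus charge and bears O4, which carries the formal minus charge. N7 bears H7 and two other hydrogens. Partner A is `[O-:4][O+:9]=[C:8](CC(F)F)CC(F)F`, which bears O4, C8 and O9, and partner B is `[NH3:7]`, which bears H7 and N7. As drawn, from left to right, this step is an addition of an N-H bond across a carbonyl oxide.

Reading the two sides against each other, two bonds form and one breaks: C8-N7 and O4-H7 are new bonds, and N7-H7 breaks. C8-O9 drops to a single bond. The drawing leaves the rest open. How far has each bond come at the saddle point? Has H7 left N7 by then? Which partner gives electrons, and what does bending each partner cost?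

Geometry comes first. The saddle point has 2.10 Å for C8-N7 and 2.06 Å for O4-H7 and 1.03 Å for N7-H7 at the transition state. Set beside that stands N7-H7 measuring 1.02 Å at the reactant end of the path. Lengths alone are one gauge of progress, and a second one is needed. Here bond orders are Wiberg bond orders in the IAO basis and charges are IAO charges, at B3LYP-D3(BJ)/def2-SVP. On that gauge, C8-N7 has covered 28% of the way to its product bond order at the transition state, and O4-H7 has covered 6% of the way to its product bond order. For the bond to be broken, N7-H7 has covered 8% of the way to its product bond order.

Where does that leave the saddle point? On average the three forming and breaking bonds stand at 14% of their change in bond order, and the saddle point is early. And the sequence? Along the path O4-H7 lags behind C8-N7, and along the path O4-H7 and N7-H7 change together. The path runs in one stage. Does H7 move in the crossing itself? The optimised structure has a single imaginary frequency of 190i cm-1, and N7-H7 makes up 0% of the stretching of the three forming and breaking bonds in the imaginary mode.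

Which partner gives electrons? Partner B has given up 0.21 e of charge at the transition state, and partner A has taken up 0.21 e of charge at the transition state. Of the two orbital gaps, the gap from the HOMO of partner B to the LUMO of partner A at B3LYP-D3(BJ)/def2-SVP, 4.4 eV, is smaller than the gap from the HOMO of partner A to the LUMO of partner B at B3LYP-D3(BJ)/def2-SVP, 8.3 eV.

Energies now enter, and unless the sentence names something else, read every energy as electronic energy at ωB97M-V/def2-TZVP on geometries from B3LYP-D3(BJ)/def2-SVP in the gas phase and every barrier as measured from the separated molecules. What does bending each partner cost? The electronic distortion energy of partner B at B3LYP-D3(BJ)/def2-SVP in the gas phase, 1.1 kcal/mol, is smaller than that of partner A, 11.6 kcal/mol. Set against that bending is an electronic interaction energy of -22.4 kcal/mol between the two distorted partners at the transition state at B3LYP-D3(BJ)/def2-SVP in the gas phase.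

How high is the barrier? The calculation gives a -6.9 kcal/mol barrier at ωB97M-V/def2-TZVP//B3LYP-D3(BJ)/def2-SVP in the gas phase, in electronic energy, above the separated molecules. The second count is a 2.8 kcal/mol barrier at ωB97M-V/def2-TZVP//B3LYP-D3(BJ)/def2-SVP in the gas phase, in electronic energy, above the complex of the two partners. The separated molecules first bind to a complex that lies 9.7 kcal/mol below them; the saddle point lies above that complex and below the separated molecules: hence the minus sign.

Where does the step end? It closes with a -46.5 kcal/mol reaction energy at ωB97M-V/def2-TZVP//B3LYP-D3(BJ)/def2-SVP in the gas phase, in electronic energy, between the separate, relaxed molecules of the two sides.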